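The ring of atoms in which the bonds change belongs to this step: `C[Se@@:5](=[O:2])[CH2:1]/[CH:3]=[CH:9]/c1ccccc1F>>C[Se:5][O:2][C@@H:9](c1ccccc1F)[CH:3]=[CH2:1]`. As drawn, from left to right, this step is a [2,3]-sigmatropic rearrangement of an allylic sulfoxide or selenoxide (the Mislow-Evans type).

At the saddle point that ring has five atoms: Se5, O2, C9, C3 and C1. The reactant is an allylic selenoxide. Its selenium, Se5, carries three groups as drawn: a methyl group, the oxygen O2 on a double bond, and the methylene carbon C1. The selenium is also drawn as a stereocentre. C1 is joined to C3, and C3 is joined to C9 by a trans double bond. C9 carries one hydrogen and an aryl group, a phenyl with a fluorine on the carbon next to the point of attachment. Neither the methyl group nor any atom of the aryl group stands among the reacting atoms.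

Five bonds change: one forms, one breaks and three change their order. C9-O2 forms, joining the oxygen to the carbon that bears the aryl group. C1-Se5 breaks, parting the selenium from the methylene carbon. C3-C1 rises to a double bond. C9-C3 drops to a single bond. Se5-O2 drops to a single bond.

In the product, C9 is a new stereocentre that bears its hydrogen, the aryl group, O2 and a vinyl group made up of C3 and C1, with C1 now a methylene end. Se5 now bears only its methyl group and O2.

Both barriers count from the reactant at its lowest located minimum, at B3LYP-D3(BJ)/def2-SVP in the gas phase, with geometries and harmonic frequencies of that level; in this class one molecule passes through the saddle point. Vibrations keep half a quantum each even at absolute zero: the zero-point energy; its change on the way to the saddle point goes into the barrier. A correction of -0.6 kcal/mol leads from 8.0 kcal/mol in electronic energy to 7.4 kcal/mol with zero-point energy. 114 reactions counted for the class: a median correction of -0.7 kcal/mol, four in five between -1.0 kcal/mol and -0.5 kcal/mol. Taking 0.7 kcal/mol off the electronic barrier of each of these reactions gave the one with zero-point energy to within 0.3 kcal/mol in at least four cases in five: the margin to keep. Here: 8.0 kcal/mol less 0.7 kcal/mol leaves 7.3 kcal/mol, against 7.4 kcal/mol computed: 0.1 kcal/mol apart, inside the margin. This step's electronic barrier is better taken from ωB97M-V/def2-TZVP, which on the same geometries gives 16.3 kcal/mol.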